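Let us put the step on the board: `c1ccc(F)[c:1]([O-:3])c1CN(CC)CCNc1[nH]c2ccccc2n1.[CH2:5]([Br:7])C=C>>c1(CN(CC)CCNc2nc3ccccc3[nH]2)[c:1](c(F)ccc1)[O:3][CH2:5]C=C.[Br-:7]`. In the substrate, O3 carries the formal negative charge and sits on the ring carbon C1. One ring neighbour of C1 bears the fluorine. The other bears a methylene group linked to a tertiary amine, and that amine carries an ethyl group and a chain ending in a benzimidazole ring system. In the allyl bromide, C5 is a methylene carbon joined to Br7 and to the vinyl group. Across the arrow, O3-C5 forms and C5-Br7 breaks. The step is an SN2 attack on an alkyl halide by an aryloxide.

What should we make of these groups? The forecaster argued that the vinyl group should help, with its pi system overlapping the partly empty orbital at C5. The forecaster expected O3 to be a weaker nucleophile than a bare alkoxide, with its charge spread into the ring and density drawn off by the fluorine. The forecaster expected an anion and a polar molecule to attract each other strongly. It reasoned that the electronic energy of the transition state should lie near or slightly above the separated reactants. It reasoned that the loss of entropy when two molecules become one should then make the free energy barrier clearly positive. The forecaster expected a stretched C5-Br7 in the transition state and an O3-C5 distance that should be long for a forming bond.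

Now the calculation. For the bond that breaks, we begin with C5-Br7 at 1.97 Å at the reactant end of the path. What does the transition state look like? The saddle point has lengths of 2.00 Å for O3-C5 and 2.54 Å for C5-Br7 at the saddle point. On O3-C5: the guess of 2.00 Å for O3-C5 was right to the printed digit. As for the breaking bond, the guess of 2.35 Å for C5-Br7 ended up 0.19 Å too short. The other side of the arrow shows O3-C5 of length 1.46 Å at the product end of the path.

Next we want the bonding itself. Here GFN2-xTB yielded both the charges and the Wiberg bond orders. The two bonds at the reacting carbon show an O3-C5 bond order of 0.34 in the transition structure and a C5-Br7 bond order of 0.42. Beside them we can write a C1-O3 bond order of 1.23. Which molecule gives electrons? The substrate has given up charge at the saddle point, and the allyl bromide has taken up charge at the transition state.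

That leaves the energies. Behind both geometries and energies stands OrbMol v2, a neural network potential. For these energies we take the setting: gas-phase free energy (1 atm, 298 K, low modes after Grimme), with barriers counted from the isolated molecules, where nothing else is named. The calculation arrives at a barrier that comes to 19.9 kcal/mol. The blind forecast of 13.0 kcal/mol for the barrier came out 6.9 kcal/mol too low. And how do the two sides of the arrow compare? Here we write down a reaction energy of 10.8 kcal/mol between the separated, relaxed molecules of both sides. The path was followed from a single initial conformer. The potential aims to copy ωB97M-V/def2-TZVPD. The uphill reaction energy belongs to the gas phase, where nothing solvates the small halide ion; in a polar solvent such an alkylation as a rule runs downhill.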